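What can be read off the structures before any number is asked for? The reactant `O[C:6](O)([O:7][CH3:3])[CH3:2]` has a central carbon, C6, that carries two hydroxyl groups, the methyl carbon C2 and the ether oxygen O7. O7 in turn holds the methyl carbon C3, and H3 is one of the hydrogens on C3. The products are `O[C-:6](O)[O+:7]=[CH2:3]` and methane, `[CH4:2]`. As drawn, C6-C2 breaks, C3-H3 breaks and C2-H3 forms. The fragment that remains is drawn with a negative formal charge on C6 and a positive one on O7, which is now doubly bonded to C3.

What would one make of this without a calculation? The forecaster reasoned that the two hydroxyl groups would do nothing useful for a carbanion at C6. It reasoned that the charged fragment should therefore be costly, and that the transition state should come late. The forecaster thought that the bond from C6 to its methyl group would give way ahead of the hydrogen transfer. It reasoned that the methyl fragment could pull H3 off C3 only once that bond was well stretched. The forecaster pictured a path in two stages through a single saddle, with carbon-carbon stretching expected to be followed by an abrupt move of H3. For the barrier, it reasoned that the cost should approach that of cleaving the carbon-carbon bond outright, and that the new bond in methane would repay only part of it.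

Two conventions have to be known before the path can be followed. On the energies: energies are given in electronic energy at B3LYP-D3(BJ)/def2-SVP in the gas phase, unless something else is named, and a barrier is counted from the minimum at the reactant end of the path. On the electronic measures: charges are IAO charges and bond orders are Wiberg bond orders in the IAO basis.

Where do the three bonds stand near the start of the stretch, and what has been paid there? In the calculation, at 2% of the stretch of the path in which the bonds change the electronic energy at B3LYP-D3(BJ)/def2-SVP in the gas phase is 30.5 kcal/mol above the minimum at the reactant end of the path, with C2-H3 at 2.24 Å (bond order 0.01), C6-C2 at 1.89 Å (0.84), C3-H3 at 1.08 Å (0.94).

The thing to look at next is H3 and which of the two carbons holds it beyond the top of the path. There, at 74% of that stretch the energy is 85.0 kcal/mol, with C2-H3 at 1.14 Å (bond order 0.79), C6-C2 at 2.51 Å (0.09), C3-H3 at 1.75 Å (0.18).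

Do the two bonds to H3 change one by one? The computed path says that along the path C2-H3 and C3-H3 change together. What of the carbon-carbon bond set against the hydrogen transfer? The blind forecast that C6-C2 would change before C3-H3 along the path has the numbers leaning in its favour: they put C6-C2 ahead, though not by enough on every measure for a firm call. As to the number of stages, the forecast that the path would run in two stages does not hold: along the path the bonds change in one stage.

Where on this stretch does the saddle sit? The calculation finds that the transition state lies at 62% of the stretch of the path in which the bonds change. On its position, then: the blind forecast that the transition state would be late holds: judged by how far the bond changes have come, the transition state is late.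

How high is the top? The path's own level gives a barrier in electronic energy above the minimum at the reactant end of the path at B3LYP-D3(BJ)/def2-SVP in the gas phase that comes to 88.4 kcal/mol. A single-point energy on the same geometries gives a barrier in electronic energy above the minimum at the reactant end of the path at ωB97M-V/def2-TZVP//B3LYP-D3(BJ)/def2-SVP in the gas phase that comes to 96.6 kcal/mol. The blind forecast of 88.0 kcal/mol for the barrier in electronic energy above the minimum at the reactant end of the path at B3LYP-D3(BJ)/def2-SVP in the gas phase came out 0.4 kcal/mol too low, which counts as a hit.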